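Given the structures in `n12c(cnc(NC(c3ccc(N4CC[N:8]([C@@H](CC)C4)CCC[CH2:5][Br:3])cc3F)=O)c1)nc(c2)C>>c1(C)nc2n(c1)cc(NC(=O)c1c(cc(N3C[C@@H]([N+:8]4(CC3)[CH2:5]CCC4)CC)cc1)F)nc2.[Br-:3]`, the forecaster thought first of charge separation in the gas phase. The drawing shows a cyclisation in which an amine drives out bromide from its own chain. N8 is the ring nitrogen that carries the four-carbon chain, and C5 is the chain carbon that carries Br3. N8-C5 forms and C5-Br3 breaks. The products are a spiro ammonium cation with a new five-membered ring and a bromide anion.

The forecaster reasoned that the transition state would have to build up ionic character in the gas phase. It argued that electrostatic attraction between the developing partners would be the only support, so the step should be costly. Several features were expected to lower that cost. N8 should act as a fairly nucleophilic amine, C5 should be open to attack as a primary carbon, and bromide should leave well. Closure to a five-membered ring should add little penalty in electronic terms. The ethyl group beside N8 was expected to add a small cost, since N8 should become quaternary. The distant aryl amide and the fused heteroaromatic unit should act only through weak polarisation. The forecaster judged the barrier from this balance. The reaction was expected to be uphill or only weakly favourable in the gas phase, so the transition state should be late. C5-Br3 should be greatly stretched beyond its normal length. The forming N8-C5 bond should be fairly short, though clearly longer than a finished ammonium bond.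

The source of the structures and energies is OrbMol v2 (a neural network potential). Numbers mean gas-phase electronic energy, measured from the minimum on the reactant side. The ring closure has a barrier that comes to 28.5 kcal/mol. The blind forecast of 24.0 kcal/mol for the barrier was 4.5 kcal/mol too low. The energy balance of the step appears as a reaction energy of 14.7 kcal/mol from start to end of the path, where the products remain together as an ion pair. The path started from a single starting conformer.

For the carbon-bromine bond, the reactant has C5-Br3 of length 1.95 Å at the reactant end of the path, and the saddle point has a C5-Br3 separation of 2.56 Å at the transition state. The guess of 2.55 Å for C5-Br3 was 0.01 Å too short. GFN2-xTB supplied the Wiberg bond orders. The saddle point carries C5-Br3 with a bond order of 0.51 at the saddle, beside N8-C5 with a bond order of 0.36. Turning to the new bond, the product has N8-C5 measuring 1.53 Å at the path's end. The transition state has N8-C5 at 2.01 Å at the transition state. The guess of 2.05 Å for N8-C5 came out 0.04 Å too long. The potential approximates ωB97M-V/def2-TZVPD. The reaction energy is uphill only because nothing solvates the ions in the gas phase: in a polar solvent such a ring closure runs downhill, to the ammonium salt.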